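Start with what is on the page. One partner is `O=C1CC[N+:1](=[CH2:9])[N-:8]1`, a five-membered ring with a carbonyl group. N8 carries the negative charge and sits right beside the carbonyl carbon. N1 carries the positive charge and holds C9, a bare methylene end outside the ring, by a double bond. Two ring methylenes link N1 back to the carbonyl carbon. The other partner is `CCO[C:5](C)=[CH2:3]`. Its C5 bears an ethoxy group and a methyl group, and its C3 is a bare methylene end.

The two ends of the dipole, C9 and N8, can meet the two ends of the alkene in two ways. In one way, called substituted carbon at carbon, the new bonds are C9-C5 and N8-C3: `O=C1CC[N+:1](=[CH2:9])[N-:8]1.CCO[C:5](C)=[CH2:3]>>CCO[C@@:5]1(C)[CH2:9][N:1]2CCC(=O)[N:8]2[CH2:3]1`. In the other, called substituted carbon at nitrogen, they are C9-C3 and N8-C5: `O=C1CC[N+:1](=[CH2:9])[N-:8]1.CCO[C:5](C)=[CH2:3]>>CCO[C@:5]1(C)[N:8]2C(=O)CC[N:1]2[CH2:9][CH2:3]1`. Either way, C9-N1 drops to a single bond and C5-C3 drops to a single bond. Each way has an exo and an endo form, named by the methyl group on C5. That gives four paths from the same two molecules.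

From the structures alone, one would expect C3 to be the nucleophilic end of the alkene and C9 the electrophilic end of the dipole. The forecaster reasoned that the ethoxy group would hold positive charge on C5 until N8 closed onto it. The forecaster expected that the paths at nitrogen would have the lower barriers. It judged the paths at carbon to be mismatched, since C3 would have to approach the negative N8. It reasoned that a charge-separated transition state would gain little from endo approach. The forecaster expected that exo would lie slightly below endo in each pair.

The level is ωB97M-V/def2-TZVP//B3LYP-D3(BJ)/def2-SVP in the gas phase, the energies are given in electronic energy and a barrier is counted from the separated molecules, unless something else is named. Now the four barriers. The blind forecast that the barriers would rise in the order the exo substituted carbon at nitrogen path, the endo substituted carbon at nitrogen path, the exo substituted carbon at carbon path and the endo substituted carbon at carbon path does not hold: in rising order of the barrier in electronic energy above the separated molecules at ωB97M-V/def2-TZVP//B3LYP-D3(BJ)/def2-SVP in the gas phase: the endo substituted carbon at nitrogen path, 6.8 kcal/mol; the exo substituted carbon at nitrogen path, 9.8 kcal/mol; the exo substituted carbon at carbon path, 19.2 kcal/mol, and the endo substituted carbon at carbon path, 20.1 kcal/mol, about the same. The four paths span a range of 13.3 kcal/mol between the lowest and the highest value of the barrier in electronic energy above the separated molecules at ωB97M-V/def2-TZVP//B3LYP-D3(BJ)/def2-SVP in the gas phase in the series. Between the two forms at nitrogen, the barrier in electronic energy above the separated molecules at ωB97M-V/def2-TZVP//B3LYP-D3(BJ)/def2-SVP in the gas phase of the endo substituted carbon at nitrogen path lies 3.0 kcal/mol below that of the exo substituted carbon at nitrogen path. The endo substituted carbon at nitrogen path is favoured over the exo substituted carbon at nitrogen path, of the paths computed.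

What do the four transition states look like? The charges are IAO charges and the bond orders are of Wiberg's kind, in the IAO basis, at B3LYP-D3(BJ)/def2-SVP. Take the exo form at carbon: the two forming bonds have made 38% of their change in bond order on average at the transition state of the exo substituted carbon at carbon path, and the transition state of the exo substituted carbon at carbon path is early. Then the endo form at nitrogen: the two forming bonds have made 27% of their change in bond order on average at the transition state of the endo substituted carbon at nitrogen path, and the transition state of the endo substituted carbon at nitrogen path is early. Back at carbon, the endo form: the two forming bonds have made 41% of their change in bond order on average at the transition state of the endo substituted carbon at carbon path, and the transition state of the endo substituted carbon at carbon path is central. Then the exo form at nitrogen: the two forming bonds have made 31% of their change in bond order on average at the transition state of the exo substituted carbon at nitrogen path, and the transition state of the exo substituted carbon at nitrogen path is early.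

Which of the two new bonds has moved on the paths at nitrogen? At the transition state of the endo substituted carbon at nitrogen path, C9-C3 is further along than N8-C5, and at the transition state of the exo substituted carbon at nitrogen path, C9-C3 is further along than N8-C5. How evenly do the two bonds move on each path? In rising order of the synchronicity at the transition state: the endo substituted carbon at nitrogen path, 0.54, and the exo substituted carbon at nitrogen path, 0.55, about the same; the exo substituted carbon at carbon path, 0.87, and the endo substituted carbon at carbon path, 0.90, about the same.

Does the share of bond change made at the transition state go along with the barrier here?

Among the four paths, in every pair that differs in both, the lower barrier in electronic energy above the separated molecules at ωB97M-V/def2-TZVP//B3LYP-D3(BJ)/def2-SVP in the gas phase goes with the smaller mean share of their change in bond order that the two forming bonds have made at the transition state; in one further pair the barrier differs though that share does not.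

Now the charge on N8. In rising order of the charge on N8 at the transition state: the endo substituted carbon at nitrogen path, -0.37 e, and the exo substituted carbon at nitrogen path, -0.36 e, about the same; the endo substituted carbon at carbon path, -0.28 e, and the exo substituted carbon at carbon path, -0.28 e, about the same.

The reaction energies come last. In rising order of the reaction energy in electronic energy between the separate, relaxed molecules of the two sides at ωB97M-V/def2-TZVP//B3LYP-D3(BJ)/def2-SVP in the gas phase: the endo substituted carbon at nitrogen path, -43.6 kcal/mol, and the exo substituted carbon at nitrogen path, -43.5 kcal/mol, about the same; the endo substituted carbon at carbon path, -38.7 kcal/mol, and the exo substituted carbon at carbon path, -38.7 kcal/mol, about the same.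

Does the reaction energy go along with the barrier here?

Among the four paths, in every pair that differs in both, the lower barrier in electronic energy above the separated molecules at ωB97M-V/def2-TZVP//B3LYP-D3(BJ)/def2-SVP in the gas phase goes with the lower reaction energy between the separate, relaxed molecules of the two sides; in one further pair the barrier differs though the reaction energy does not.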